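Bonds to make and break, by atom label, in `C/[N:5]=[C:6](\C(F)F)[N:7]=[N+:3]=[N-:9]>>C[n:5]1[c:6](C(F)F)[n:7][n:3][n:9]1`: N5-N9 is the one new bond, and every other change is one of bond order. As drawn, from left to right, this step is an azide-tetrazole ring closure. The reacting atoms form an open chain in the reactant `C/[N:5]=[C:6](/[N:7]=[N+:3]=[N-:9])C(F)F`: N5, C6, N7, N3 and N9, in that order. N5 is an imine nitrogen: it carries a methyl group and is joined to C6 by a double bond. That double bond is drawn with the methyl group cis to the difluoromethyl group on C6. C6 bears that group, N5 and N7, and its link to N7 is drawn as a single bond. N7, N3 and N9 make up the azide group, with N3-N9 drawn as a double bond, a formal positive charge on N3 and a formal negative charge on N9. N9 is the free end of the azide group and bears no other atom. N5 and N9 stand at the two ends of the chain and share no bond in the reactant. In the step, N5-N9 forms and closes the chain. N5-C6 and N7-N3 drop to single bonds, and C6-N7 rises to a double bond. Reactant and product are isomers: every hydrogen and fluorine atom stays on its carbon, and the methyl group and the difluoromethyl group keep their points of attachment. The product, `C[n:5]1[n:9][n:3][n:7][c:6]1C(F)F`, holds a new five-membered tetrazole ring of four nitrogens and one carbon, drawn with no formal charges. In it N5 bears the methyl group and is bonded to both C6 and N9, and C6 bears the difluoromethyl group between N5 and N7. Both barriers are electronic energies in the gas phase, counted from the reactant at its lowest located minimum, on geometries from B3LYP-D3(BJ)/def2-SVP. This step's barrier is 13.6 kcal/mol at B3LYP-D3(BJ)/def2-SVP and 13.9 kcal/mol at B3LYP-D3(BJ)/def2-TZVP: it moves by +0.3 kcal/mol. Eight of ten of the 355 steps of its class computed alike show a move between -0.5 kcal/mol and +0.7 kcal/mol, with a median of -0.1 kcal/mol: this step lies inside that span. The class's median move, -0.1 kcal/mol, is small: what counts on a next step of this class computed alike is the allowance: the barrier at B3LYP-D3(BJ)/def2-SVP with the median added came within 0.8 kcal/mol of the barrier at B3LYP-D3(BJ)/def2-TZVP in eight of ten or more of these steps. This step's own sum, 13.5 kcal/mol, misses its barrier at B3LYP-D3(BJ)/def2-TZVP by 0.4 kcal/mol: within the allowance.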